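`C[CH:8]=[CH2:7].CN(O)[CH:5](N)[OH:9]`

Picture what the forecaster thought on seeing the two drawn molecules: it pictured one molecule handing two hydrogens across to the alkene through a ring of reacting atoms. You can read the bookkeeping off the structures yourself. C8-H5 forms and C7-H9 forms, while H5-C5 breaks and H9-O9 breaks. What is left of the hydrogen carrier is `CN(O)[C:5](N)=[O:9]`, and the alkene leaves as `C[CH2:8][CH3:7]`. To keep the names straight, partner A is `CN(O)[CH:5](N)[OH:9]`, which bears H5, H9, C5 and O9, and partner B is `[CH2:7]=[CH:8]C`, which bears C7 and C8.

How did the reasoning go from there? The forecaster reasoned that the two hydrogens would travel with different character. C5 carries an amino group, a second nitrogen group and a hydroxyl group, as drawn. The forecaster argued that these three neighbours push electron density toward C5, so that H5 should leave like a hydride. It expected such a hydrogen to seek the alkene carbon that would best bear positive charge, the one carrying the methyl group. The forecaster thought that H9, coming from oxygen, would move like a proton toward the terminal carbon.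

What about the height of the climb? The forecaster reasoned that the heteroatoms and the carbonyl being made should ease the loss of H5, and that an energy-releasing step should bring the barrier down. It also expected the breaking of two bonds to hydrogen and the loss of the alkene's pi bonding to be costly, and it guessed a barrier on that balance. For the geometry, the forecaster expected the bond from H9 to C7 to be the more developed of the two new bonds, and it expected the bond from H5 to C8 to be the longer one. The forecaster judged that the energy release and the balanced bond making should put the transition state about midway along the path.

Now to the calculation, geometry before energy. The reacting atoms C5, H5, C8, C7, H9 and O9 form a ring of six atoms at the saddle point. Where does H5 stand in that ring? The optimised structure has C8-H5 measuring 1.46 Å at the transition state, with H5-C5 measuring 1.27 Å. On this length, the forecast of 1.50 Å for C8-H5 is 0.04 Å longer than the calculated value and counts as a hit. And the other hydrogen? Here you find C7-H9 measuring 1.38 Å and H9-O9 measuring 1.21 Å. The forecast of 1.35 Å for C7-H9 is 0.03 Å shorter than the calculated value and counts as a hit.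

How high is the saddle point? One convention comes before any energy: what follows is electronic energy at ωB97M-V/def2-TZVP on geometries from B3LYP-D3(BJ)/def2-SVP in the gas phase wherever nothing else is named, with each barrier counted from the complex of the two partners. From the complex, the climb comes out as a 38.5 kcal/mol barrier in electronic energy above the complex of the two partners at ωB97M-V/def2-TZVP//B3LYP-D3(BJ)/def2-SVP in the gas phase. As for that figure, the blind forecast of 38.0 kcal/mol for the barrier in electronic energy above the complex of the two partners at ωB97M-V/def2-TZVP//B3LYP-D3(BJ)/def2-SVP in the gas phase lies 0.5 kcal/mol under the calculated value and counts as a hit.

One question is left: how far have the bonds come at the top? A definition for you: by bond order is meant the Wiberg bond order in the IAO basis, by charge the IAO charge, at B3LYP-D3(BJ)/def2-SVP. For the two new bonds, C8-H5 has covered 39% of the way to its product bond order at the transition state, and C7-H9 has covered 43% of the way to its product bond order. For the two old ones, H5-C5 has covered 39% of the way to its product bond order, and H9-O9 has covered 44% of the way to its product bond order. Over the whole set, on average the four forming and breaking bonds stand at 41% of their change in bond order. Concerning the place of the saddle point on the path, the blind forecast that the transition state would be central holds: this is a central transition state.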